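A: Start with `O=[C:8]1[CH:1]=[CH:5][C@@:4]1(F)C1CC1>>O=[C:8]=[CH:1]/[CH:5]=[C:4](\F)C1CC1`. On the left, C4 carries a fluorine and a cyclopropyl group, C8 next to it is the carbonyl carbon, and C1 and C5 carry one hydrogen each, all four in a four-membered ring.

B: What has to change?

A: C8-C4 breaks. C1-C5 drops to a single bond, while C5-C4 and C8-C1 each rise to a double bond.

A: As drawn, from left to right, this step is an electrocyclic ring opening of a cyclobutenone to a vinylketene.

B: What would one expect from these structures for the barrier?

A: The forecaster reasoned that the two groups on C4 would rotate in the same sense. It inferred from the drawn product that the fluorine would turn inward and the cyclopropyl group outward. The forecaster argued that fluorine would strongly prefer the outward turn. It expected a barrier above that of a plain cyclobutenone opening.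

B: And the energy of the whole step?

A: The forecaster expected the gain from opening the ring to be offset by a ketene of no special stability. It reasoned that a vinylic fluorine would be less well stabilized than the fluorine on saturated C4. The forecaster also thought that the inward fluorine would repel the ketene. It expected the opening to be uphill in electronic energy.

B: How high is the saddle point, then?

A: What follows is electronic energy at ωB97M-V/def2-TZVP on geometries from B3LYP-D3(BJ)/def2-SVP in the gas phase wherever nothing else is named, with each barrier counted from the reactant at its lowest located minimum. The calculation arrives at a 36.2 kcal/mol barrier in electronic energy above the reactant at its lowest located minimum at ωB97M-V/def2-TZVP//B3LYP-D3(BJ)/def2-SVP in the gas phase.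

A: The blind forecast of 36.0 kcal/mol for the barrier in electronic energy above the reactant at its lowest located minimum at ωB97M-V/def2-TZVP//B3LYP-D3(BJ)/def2-SVP in the gas phase lies 0.2 kcal/mol under the calculated value and counts as a hit.

B: Now the other kinds of energy, one at a time.

A: First comes a 34.4 kcal/mol barrier in electronic energy with zero-point energy above the reactant at its lowest located minimum at ωB97M-V/def2-TZVP//B3LYP-D3(BJ)/def2-SVP in the gas phase. Next stands a 34.4 kcal/mol barrier in enthalpy above the reactant at its lowest located minimum at ωB97M-V/def2-TZVP//B3LYP-D3(BJ)/def2-SVP in the gas phase.

B: Free energy?

A: The step has a 34.1 kcal/mol barrier in free energy (harmonic, 1 atm) above the reactant at its lowest located minimum at ωB97M-V/def2-TZVP//B3LYP-D3(BJ)/def2-SVP in the gas phase.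

B: And with the low modes treated apart?

A: That treatment leads to a 34.2 kcal/mol barrier in free energy (low modes after Grimme, 1 atm) above the reactant at its lowest located minimum at ωB97M-V/def2-TZVP//B3LYP-D3(BJ)/def2-SVP in the gas phase.

B: What does a standard state do here?

A: A standard state fixes the reference concentration at which a dissolved species has its free energy counted. On that footing the step shows a 34.1 kcal/mol barrier in free energy (harmonic, 1 M) above the reactant at its lowest located minimum at ωB97M-V/def2-TZVP//B3LYP-D3(BJ)/def2-SVP in the gas phase. Its counterpart is a 34.2 kcal/mol barrier in free energy (low modes after Grimme, 1 M) above the reactant at its lowest located minimum at ωB97M-V/def2-TZVP//B3LYP-D3(BJ)/def2-SVP in the gas phase.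

B: Is there another starting point for the count?

A: The calculation has a 36.2 kcal/mol barrier in electronic energy above the minimum at the reactant end of the path at ωB97M-V/def2-TZVP//B3LYP-D3(BJ)/def2-SVP in the gas phase.

B: Where does the step lead?

A: The step has a reaction energy in electronic energy between the minima at the two ends of the path at ωB97M-V/def2-TZVP//B3LYP-D3(BJ)/def2-SVP in the gas phase that comes to -5.8 kcal/mol.

A: The opening shows a reaction energy in electronic energy between the separate, relaxed molecules of the two sides at ωB97M-V/def2-TZVP//B3LYP-D3(BJ)/def2-SVP in the gas phase that comes to -5.8 kcal/mol.

A: The calculation also holds a reaction energy in electronic energy between the minima at the two ends of the path at B3LYP-D3(BJ)/def2-SVP in the gas phase that comes to -10.6 kcal/mol.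

A: The blind forecast of 5.0 kcal/mol for the reaction energy in electronic energy between the separate, relaxed molecules of the two sides at ωB97M-V/def2-TZVP//B3LYP-D3(BJ)/def2-SVP in the gas phase lies 10.8 kcal/mol over the calculated value.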